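A: On the page: `C(/C(c1[c:5]([O-:1])cco1)=O)=C\c1ccc(cc1)F.[Br:4][CH2:3]C=C>>C(/C=C/c1ccc(cc1)F)(c1[c:5](cco1)[O:1][CH2:3]C=C)=O.[Br-:4]`. The forecaster reasoned that O1 would attack C3 from the back and expel bromide.

B: What kind of nucleophile did it take O1 for?

A: The forecaster reasoned that the negative charge would spread from O1 through the furan ring into the neighbouring ketone. It mistakenly reasoned that the charge would reach further, into the enone and the fluorophenyl group; the enone's alkene and that group are cross-conjugated, so resonance carries the charge only as far as the ketone oxygen.

B: And the consequence for the energy?

A: The forecaster concluded that O1 should be considerably less basic than a simple phenoxide. It expected a higher barrier on those grounds.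

B: Does anything work the other way?

A: The vinyl group next to C3 was thought to stabilize the transition state through overlap of its pi system with the two changing bonds. The forecaster judged bromide a good leaving group too.

B: So it weighed the two sides into one figure?

A: Yes, the forecaster concluded with a single figure for the barrier.

B: And the two bonds at the saddle point?

A: The forecaster reasoned that a weak, delocalized oxygen nucleophile would need the leaving group well loosened before it could bond. It expected a clearly stretched C3-Br4 on that account, and it expected O1-C3 to stay well beyond a normal ether bond.

B: Now the calculation. What class of step are we looking at?

A: In kind, the step is a halide displacement at carbon by an aryloxide. Both energies and geometries were produced by OrbMol v2, which is a neural network potential. Barriers start from the complex of the two partners, in gas-phase electronic energy, save where noted.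

B: How high is the barrier?

A: The calculation yields a barrier of 14.3 kcal/mol; the blind guess of 14.0 kcal/mol for the barrier lay 0.3 kcal/mol too low. The path was followed from a single initial conformer.

B: What do the bonds look like at the saddle point?

A: The charges and the Wiberg bond orders stem from GFN2-xTB. The ring carbon and its oxygen show a bond order of 1.33 for C5-O1 at the saddle point.

B: And C3-Br4?

A: The reactant has C3-Br4 of length 1.98 Å at the path's start, and the saddle point shows C3-Br4 measuring 2.54 Å in the transition state. The guess of 2.37 Å for C3-Br4 turned out 0.17 Å too short. The same bond carries a bond order of 0.43 for C3-Br4.

B: What about O1-C3?

A: That bond carries a bond order of 0.30 for O1-C3. In the product stands an O1-C3 distance of 1.45 Å at the end of the path, and the transition state has O1-C3 at 2.03 Å at the saddle. The guess of 2.02 Å for O1-C3 ended up 0.01 Å too short. The potential was built to copy ωB97M-V/def2-TZVPD.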